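Which bonds have to be made and broken in `CC(=O)[C:6]#[N+:4][O-:3].CO/[CH:1]=[CH:5]/C=O>>CO[C@H:1]1[C:6](C(C)=O)=[N:4][O:3][C@@H:5]1C=O`? C6-C1 forms and O3-C5 forms: those are the two new bonds. No bond breaks outright as drawn. C1-C5 drops to a single bond, C6-N4 drops to a double bond, and N4-O3 is drawn single on both sides of the arrow.

Which atoms does each partner bring? The left-hand molecule brings the chain C6, N4, O3. C6 carries an acetyl group and is triply bonded to N4; N4 bears a formal positive charge, and O3, joined to N4, bears a formal negative one. The right-hand molecule brings C1 and C5, joined by a double bond. C1 carries a methoxy group, C5 carries a formyl group, each of these carbons has one hydrogen, and the two groups are drawn trans across the double bond.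

Which end meets which? C6 is joined to C1 in the product, and O3 is joined to C5. The carbon with the acetyl group is therefore bonded to the carbon with the methoxy group, and the oxygen to the carbon with the formyl group.

What does the product look like? Its ring has five atoms, in the order C1, C6, N4, O3, C5, with C5 bonded back to C1. The one double bond of the ring is C6-N4, and the acetyl group stays on C6 outside the ring. The product is drawn with no formal charges. C1 and C5 are now ring carbons, each drawn with a defined configuration. The acetyl, methoxy and formyl groups come through unchanged as drawn.

What stands between the partners and the product? At the saddle point the reacting atoms C6, N4, O3, C5 and C1 form a ring of five atoms. C6-C1 and O3-C5 form in the same step.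

Energies are electronic, at B3LYP-D3(BJ)/def2-SVP; the barrier is counted from the complex of the two partners; each number in a solvent rests on single points at the gas-phase geometries and is set against the gas phase; 0.5 kcal/mol or less counts as about the same. The calculation finds a barrier of 18.2 kcal/mol in the gas phase for this step.

In the conductor-like model acetonitrile lowers the barrier by 1.1 kcal/mol and toluene lowers it by 0.7 kcal/mol. In SMD acetonitrile lowers the barrier by 1.4 kcal/mol and toluene lowers it by 0.6 kcal/mol. For each solvent the two continuum models, the conductor-like one and SMD, give barriers within 0.5 kcal/mol of each other.

The charges are IAO charges. The labelled atoms are C1 and C5 of the right-hand molecule and C6, N4 and O3 of the left-hand one; at them C6-C1 and O3-C5 form, C1-C5 drops to a single bond, C6-N4 drops to a double bond, and N4-O3 is drawn single on both sides. At the transition state the labelled atoms bear 0.34 e less charge, signs aside, than at the reactant end of the path. Of every 100 steps computed alike whose labelled atoms bear over 0.10 e less charge, signs aside, at the transition state, acetonitrile in the conductor-like model lowers the barrier in 31, leaves it about the same in 35 and raises it in 34: this step is one of the 31 with the lower barrier; in SMD acetonitrile lowers this step's barrier.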